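Start with what sits around the reacting atoms in `C/[CH:4]=[CH:5]/[CH2:9][O:2]/[CH:3]=[CH:7]\C1CC1`. O2 is an ether oxygen between two carbon chains. On one side it is bonded to C9, a methylene group. C9 is bonded to C5, C5 is doubly bonded to C4, and C4 carries a methyl group. On the other side it is bonded to C3, which is doubly bonded to C7, and C7 carries a cyclopropyl ring. Counting along the chain from C4 through C5, C9, O2 and C3 to C7 gives six atoms with a double bond at each end.

The product is `C[C@H:4]([CH:5]=[CH2:9])[C@H:7](C1CC1)[CH:3]=[O:2]`. C7-C4 forms and O2-C9 breaks. C3-O2 rises to a double bond, which gives the aldehyde group, and C9-C5 rises to a double bond, which gives the vinyl end. C7-C3 drops to a single bond, and C5-C4 drops to a single bond. C4 and C7 both become stereocentres, side by side, one with the methyl group and one with the cyclopropyl ring. At the saddle point the reacting atoms form a ring of six atoms, and the calculation finds it in a boat shape.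

How high is the barrier for this shuffle of six bonds, and what does the step pay back? A word on conventions comes before any energy: unless something else is named, an energy here is an electronic energy at B3LYP-D3(BJ)/def2-SVP in the gas phase, and a barrier is counted from the reactant at its lowest located minimum. The geometries were optimised at that same level, and for the climb it returns a barrier in electronic energy above the reactant at its lowest located minimum at B3LYP-D3(BJ)/def2-SVP in the gas phase that comes to 29.0 kcal/mol. The aldehyde side comes out with a -13.4 kcal/mol reaction energy in electronic energy between the separate, relaxed molecules of the two sides at B3LYP-D3(BJ)/def2-SVP in the gas phase.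

How does the number read when other levels are applied to the same structures? Keeping the name of the method and changing the basis set, in electronic energy in the gas phase, the change from B3LYP-D3(BJ)/def2-SVP to B3LYP-D3(BJ)/def2-TZVP//B3LYP-D3(BJ)/def2-SVP lowers the barrier, counted from the reactant at its lowest located minimum, by 1.7 kcal/mol. The reaction energy at this level is a -13.0 kcal/mol reaction energy in electronic energy between the separate, relaxed molecules of the two sides at B3LYP-D3(BJ)/def2-TZVP//B3LYP-D3(BJ)/def2-SVP in the gas phase.

Next come the two levels of the second family. With the basis set of the geometry, in electronic energy in the gas phase, the change from B3LYP-D3(BJ)/def2-SVP to PBE0-D3(BJ)/def2-SVP//B3LYP-D3(BJ)/def2-SVP raises the barrier, counted from the reactant at its lowest located minimum, by 4.1 kcal/mol. With the other basis set, in electronic energy in the gas phase, the change from B3LYP-D3(BJ)/def2-SVP to PBE0-D3(BJ)/def2-TZVP//B3LYP-D3(BJ)/def2-SVP raises the barrier, counted from the reactant at its lowest located minimum, by 2.6 kcal/mol.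

One level remains, and there in electronic energy in the gas phase, the change from B3LYP-D3(BJ)/def2-SVP to M06-2X/6-31G(d)//B3LYP-D3(BJ)/def2-SVP raises the barrier, counted from the reactant at its lowest located minimum, by 8.4 kcal/mol. Its value for the step as a whole is a -14.2 kcal/mol reaction energy in electronic energy between the separate, relaxed molecules of the two sides at M06-2X/6-31G(d)//B3LYP-D3(BJ)/def2-SVP in the gas phase.

For a reader who wants the whole set of barriers side by side: on the geometries optimised at B3LYP-D3(BJ)/def2-SVP, the saddle point's and those of the minima on both sides, the barrier in electronic energy above the reactant at its lowest located minimum in the gas phase comes to 29.0 kcal/mol at B3LYP-D3(BJ)/def2-SVP, 27.3 kcal/mol at B3LYP-D3(BJ)/def2-TZVP, 37.4 kcal/mol at M06-2X/6-31G(d), 33.0 kcal/mol at PBE0-D3(BJ)/def2-SVP and 31.6 kcal/mol at PBE0-D3(BJ)/def2-TZVP.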